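`N#Cc1ccc([N:6]2[CH2:8][CH2:4][C:5]2=O)cc1`

The nitrogen N6 carries a benzene ring with a cyano group para to it, and its neighbour C5 carries the carbonyl oxygen; C4 and C8 are methylene carbons, each with two hydrogens. The step as drawn is `N#Cc1ccc([N:6]2[CH2:8][CH2:4][C:5]2=O)cc1>>N#Cc1ccc([N:6]=[C:5]=O)cc1.[CH2:8]=[CH2:4]`. As drawn, from left to right, this step is a [2+2] cycloreversion of a beta-lactam to an alkene and an isocyanate.

The left side is one molecule, `N#Cc1ccc([N:6]2[CH2:8][CH2:4][C:5]2=O)cc1`, with a four-membered ring. Its ring atoms run N6, C5, C4, C8 and back to N6. The right side holds two molecules: the aryl isocyanate `N#Cc1ccc([N:6]=[C:5]=O)cc1` and ethene `[CH2:8]=[CH2:4]`. C4-C5 breaks. C8-N6 breaks. C4-C8 rises to a double bond, and this pair of methylene carbons is the ethene. N6-C5 rises to a double bond. Both of these pairs are neighbours in the ring on the left, and no two atoms that stand apart there become bonded. On the left, C5 has three neighbours: C4, N6 and the oxygen. On the right, it has two, N6 and the oxygen, with a double bond to each. N6 has C5, C8 and a benzene ring carbon as neighbours on the left, and C5 and that ring carbon on the right.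

Both levels are run on one set of geometries, from B3LYP-D3(BJ)/def2-SVP; a reaction energy is the difference between the separate, relaxed molecules of the two sides; the comparison is of electronic energies in the gas phase. This step's reaction energy is 22.1 kcal/mol at B3LYP-D3(BJ)/def2-SVP and 15.4 kcal/mol at B3LYP-D3(BJ)/def2-TZVP, a shift of -6.7 kcal/mol. Over 46 counted steps of this class, the shift has its median at -6.6 kcal/mol; -7.4 kcal/mol to -6.4 kcal/mol holds eight of ten; this step, one of those counted, lies inside that span. For a further step of this class, take 6.6 kcal/mol off its reaction energy at B3LYP-D3(BJ)/def2-SVP to estimate the one at B3LYP-D3(BJ)/def2-TZVP; the margin is 0.8 kcal/mol, that span's farthest reach from its median; such a margin covers the move from one level to the other and says nothing of the error left at the second. On this step: 22.1 kcal/mol less 6.6 kcal/mol gives 15.5 kcal/mol; the value computed at B3LYP-D3(BJ)/def2-TZVP is 15.4 kcal/mol; 0.1 kcal/mol apart, inside the margin.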